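Read the left side of `C[C:2]1(C)[C:8](=O)[O:1][C@@H:5]1c1ccoc1>>C[C:2](C)=[CH:5]c1ccoc1.O=[C:8]=[O:1]`. The lactone ring has four members. C2 carries two methyl groups and is bonded to the carbonyl carbon C8. C8 is bonded to the ring oxygen O1, and O1 leads on to C5. C5 closes the ring back to C2 and carries one hydrogen and a furan ring.

The right side shows what must change. C2-C8 breaks and C5-O1 breaks. C2-C5 rises to a double bond, and O1-C8 rises to a double bond. The alkene keeps the two methyl groups on C2 and the furan ring on C5, while O1 and C8 leave in carbon dioxide.

The step drawn here, read from left to right, is a loss of carbon dioxide from a beta-lactone ([2+2] cycloreversion to an alkene).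

How high is the saddle point of this step? Unless something else is named, an energy here is an electronic energy at ωB97M-V/def2-TZVP on geometries from B3LYP-D3(BJ)/def2-SVP in the gas phase, and a barrier is counted from the reactant at its lowest located minimum. The step has a barrier in electronic energy above the reactant at its lowest located minimum at ωB97M-V/def2-TZVP//B3LYP-D3(BJ)/def2-SVP in the gas phase that comes to 39.4 kcal/mol.

Does that figure stay put once the vibrations enter? With the zero-point term, the step has a barrier in electronic energy with zero-point energy above the reactant at its lowest located minimum at ωB97M-V/def2-TZVP//B3LYP-D3(BJ)/def2-SVP in the gas phase that comes to 37.3 kcal/mol.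

What comes out for the enthalpy? Here the step has a barrier in enthalpy above the reactant at its lowest located minimum at ωB97M-V/def2-TZVP//B3LYP-D3(BJ)/def2-SVP in the gas phase that comes to 37.4 kcal/mol.

And for the free energy? The calculation arrives at a barrier in free energy (harmonic, 1 atm) above the reactant at its lowest located minimum at ωB97M-V/def2-TZVP//B3LYP-D3(BJ)/def2-SVP in the gas phase that comes to 37.1 kcal/mol. Going from electronic energy to free energy (harmonic, 1 atm) at B3LYP-D3(BJ)/def2-SVP in the gas phase lowers the barrier, counted from the reactant at its lowest located minimum, by 2.3 kcal/mol.

What do the low modes change? Treated apart, they leave the step with a barrier in free energy (low modes after Grimme, 1 atm) above the reactant at its lowest located minimum at ωB97M-V/def2-TZVP//B3LYP-D3(BJ)/def2-SVP in the gas phase that comes to 37.2 kcal/mol.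

Which reference state applies? The standard state of a free energy for dissolved species is the fixed concentration to which every species is referred. On that reference the step has a barrier in free energy (harmonic, 1 M) above the reactant at its lowest located minimum at ωB97M-V/def2-TZVP//B3LYP-D3(BJ)/def2-SVP in the gas phase that comes to 37.1 kcal/mol. With the low modes treated apart, it has a barrier in free energy (low modes after Grimme, 1 M) above the reactant at its lowest located minimum at ωB97M-V/def2-TZVP//B3LYP-D3(BJ)/def2-SVP in the gas phase that comes to 37.2 kcal/mol.

From where does the count begin? Every barrier so far starts at the reactant at its lowest located minimum. The path itself has a minimum at its reactant end. For that starting point the step has a barrier in electronic energy above the minimum at the reactant end of the path at ωB97M-V/def2-TZVP//B3LYP-D3(BJ)/def2-SVP in the gas phase that comes to 39.0 kcal/mol.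

Where does the step lead? It ends at the alkene `CC(C)=Cc1ccoc1` and carbon dioxide `O=C=O`. The calculation places the end of the path at a -13.9 kcal/mol reaction energy in electronic energy between the minima at the two ends of the path at ωB97M-V/def2-TZVP//B3LYP-D3(BJ)/def2-SVP in the gas phase. Beside it stands a -17.6 kcal/mol reaction energy in electronic energy between the minima at the two ends of the path at B3LYP-D3(BJ)/def2-SVP in the gas phase.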